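The forecaster reasoned that an unsaturated six-membered lactone bearing a furyl ring would split into carbon dioxide and a conjugated diene, and that both breaking bonds would go in one event. As drawn, from left to right, this step is a retro-hetero-Diels-Alder loss of carbon dioxide from a 3,6-dihydro-2-pyranone to a diene. As drawn, the reaction is `O=[C:9]1[CH2:1][CH:5]=[CH:4][C@H:3](c2ccco2)[O:6]1>>O=[C:9]=[O:6].c1coc(/[CH:3]=[CH:4]\[CH:5]=[CH2:1])c1`. C3 carries the furyl ring, and C1 is a methylene end joined to the carbonyl carbon C9. C1-C9 and C3-O6 break, C1-C5 and C4-C3 rise to double bonds, C5-C4 drops to a single bond, and O6-C9 rises to a double bond.

The forecaster thought the carbon-oxygen bond the more polarized of the two breaking bonds. The furyl ring on C3 was thought to stabilize any developing positive or radical character there. C3-O6 should then stretch further than C1-C9 at the transition state. The unsubstituted methylene at C1 was thought to hold C1-C9 back. The forecaster reasoned that loss of carbon dioxide from such a ring would need heating. Conjugation of the furyl ring with the nascent diene should trim the barrier relative to an unsubstituted ring, and the stabilization of C3 should do the same. The forecaster judged the reaction to be close to thermoneutral or mildly uphill in energy. The forecaster concluded that the transition state should sit near the middle of the path.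

The calculation locates a saddle point with a single imaginary frequency of 497i cm-1. The path has a single stage. The path starts with C1-C9 at 1.52 Å at the reactant end of the path and arrives at C1-C9 at 1.75 Å at the transition state. The forecast of 2.05 Å for C1-C9 is 0.30 Å longer than the calculated value. On the side of the furyl ring, the path holds C3-O6 at 1.45 Å at the reactant end of the path and then C3-O6 at 2.30 Å at the transition state. For that bond, the forecast of 2.30 Å for C3-O6 is exactly the calculated value and counts as a hit. Turning to the motion over the saddle point, C1-C9 makes up 67% of the stretching of the two breaking bonds in the imaginary mode, and C3-O6 makes up 33% of the stretching of the two breaking bonds in the imaginary mode.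

Bond orders give a second measure of the same structure. The bond orders are of Wiberg's kind, in the IAO basis and the charges are IAO charges, at B3LYP-D3(BJ)/def2-SVP. The bond order of C1-C9 at the transition state, 0.63, is larger than that of C3-O6, 0.21. Among the bonds that stay, the saddle point has C1-C5 with a bond order of 1.25 at the transition state, C4-C3 with a bond order of 1.35 and O6-C9 with a bond order of 1.52. The former ring double bond shows C5-C4 with a bond order of 1.51. C1-C9 stands at 34% of its change in bond order, and C3-O6 stands at 77% of its change in bond order. On average the two breaking bonds stand at 55% of their change in bond order. On the position of the saddle point along the path, the blind forecast that the transition state would be central holds: the transition state is central. As for the sequence, along the path C3-O6 changes before C1-C9.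

The energetics remain. Unless something else is named, an energy here is an electronic energy at ωB97M-V/def2-TZVP on geometries from B3LYP-D3(BJ)/def2-SVP in the gas phase, and a barrier is counted from the reactant at its lowest located minimum. The overall step comes with a -1.4 kcal/mol reaction energy in electronic energy between the separate, relaxed molecules of the two sides at ωB97M-V/def2-TZVP//B3LYP-D3(BJ)/def2-SVP in the gas phase. The surrounding medium enters through continuum models. Going from the gas phase to a conductor-like polarizable continuum model of toluene at B3LYP-D3(BJ)/def2-SVP, in electronic energy, lowers the barrier, counted from the reactant at its lowest located minimum, by 2.1 kcal/mol, and going from the gas phase to the SMD (solvation model based on density) continuum model of toluene at B3LYP-D3(BJ)/def2-SVP, in electronic energy, lowers the barrier, counted from the reactant at its lowest located minimum, by 1.4 kcal/mol. Going from the gas phase to a conductor-like polarizable continuum model of acetonitrile at B3LYP-D3(BJ)/def2-SVP, in electronic energy, lowers the barrier, counted from the reactant at its lowest located minimum, by 4.2 kcal/mol, and going from the gas phase to the SMD (solvation model based on density) continuum model of acetonitrile at B3LYP-D3(BJ)/def2-SVP, in electronic energy, lowers the barrier, counted from the reactant at its lowest located minimum, by 3.1 kcal/mol. The barrier in electronic energy above the reactant at its lowest located minimum in the gas phase, always with the saddle point and the minima on both sides as optimised at B3LYP-D3(BJ)/def2-SVP, comes to 35.7 kcal/mol at B3LYP-D3(BJ)/def2-SVP, 41.5 kcal/mol at PBE0-D3(BJ)/def2-SVP, 41.1 kcal/mol at ωB97X-D/6-311+G(d,p), 45.2 kcal/mol at ωB97X-D/def2-SVP and 45.0 kcal/mol at ωB97M-V/def2-TZVP. The blind forecast of 34.0 kcal/mol for the barrier in electronic energy above the reactant at its lowest located minimum at ωB97M-V/def2-TZVP//B3LYP-D3(BJ)/def2-SVP in the gas phase lies 11.0 kcal/mol under the calculated value.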